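`Fc1c(F)c(F)[c:6](/[CH:8]=[CH:3]/[CH+][CH:2]=[CH2:1])c(F)c1F>>Fc1c(F)c(F)[c:6]([C@@H:8]2[CH2:1][CH+:2]C=[CH:3]2)c(F)c1F`

`FC(F)(F)/[CH:8]=[CH:3]/[CH+][CH:2]=[CH2:1]>>FC(F)(F)[C@H:8]1[CH2:1][CH+:2]C=[CH:3]1`

As drawn, from left to right, either reaction is a 4 pi electrocyclic ring closure of a pentadienyl cation.

The single change between the two structures is the group on C8: a ring carrying five fluorine atoms, attached through its carbon C6, in the pentafluorophenyl member, and a carbon carrying three fluorine atoms in the trifluoromethyl member. The remainder of the two reactants is identical. Each reactant is an open chain of five carbons, running C1, C2, an unlabelled middle carbon, C3, C8, and each is a cation with the formal positive charge drawn on the middle carbon. On one side of that carbon stands the double bond C1-C2, which ends in a methylene group at C1; on the other stands the double bond C3-C8. In both reactions the two ends of the chain join: C1-C8 forms. In the same step, C1-C2 drops to a single bond and C3-C8 drops to a single bond. The changed group sits directly on a reacting atom: C8 is one of the two atoms of the new bond. The group stays attached there in the product. Each product is again a cation, and each holds a five-membered ring made up of carbon alone. In that ring C8 is bonded to C1 and C3 and bears the group outside the ring, C1 is a methylene carbon, C2 carries the formal positive charge, and a double bond joins C3 to the former middle carbon.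

No structure is optimised anew in the solvent model: the geometries are the gas-phase ones; gaps of 1.0 kcal/mol or less are left uncalled; the zero of both barriers is the reactant at its lowest located minimum; every barrier below is an electronic energy at B3LYP-D3(BJ)/def2-SVP.

The pentafluorophenyl member comes to a barrier of 19.3 kcal/mol in the gas phase, the trifluoromethyl member to one of 12.4 kcal/mol; between the two lies a gap of 6.9 kcal/mol, the trifluoromethyl member being the lower.

For the pentafluorophenyl member the barrier in a conductor-like polarizable continuum model of acetonitrile is 14.5 kcal/mol, for the trifluoromethyl member it is 11.2 kcal/mol; between the two lies a gap of 3.3 kcal/mol, the trifluoromethyl member being the lower.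

Between the gas phase and the conductor-like model of acetonitrile the two barriers move by -4.8 kcal/mol (the pentafluorophenyl member) and -1.2 kcal/mol (the trifluoromethyl member); the trifluoromethyl member's barrier less the pentafluorophenyl member's makes a gap of -6.9 kcal/mol before the change and of -3.3 kcal/mol after, a move of 3.6 kcal/mol.

Among 44 counted pairs that 31 reactions of the class form, the sizes of the moves have these medians: 2.4 kcal/mol for a barrier, 1.4 kcal/mol for a gap; for eight of ten gaps the move is 2.2 kcal/mol or less; of the 39 pairs whose gap is called in the gas phase, the order in the conductor-like model of acetonitrile is the same in 34, the reverse in none and too close to call in 5; this pair is one of those counted.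

Turning to a further pair of the class, take the gap in the gas phase as the estimate of the gap in the conductor-like model of acetonitrile, usually to within 2.2 kcal/mol; a barrier by itself moves by 2.4 kcal/mol in the median, more than a gap (1.4 kcal/mol) but less than twice as far; how true the continuum model is lies outside these numbers.

Here the gap moves by 3.6 kcal/mol, which is beyond the allowance of 2.2 kcal/mol; the trifluoromethyl member has the lower barrier in the gas phase and in the conductor-like model of acetonitrile alike: the order holds.

How often such an estimate holds was counted on some computed cases of the class; for further cases it may hold less often.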